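Problem: for the step `C1[N:6]([CH:8]=[O:4])[C@H:9]1[CH3:7]>>C1[N:6]=[CH:8][O:4][CH2:7][CH2:9]1`, how high is the barrier, and what is the reaction energy? The convention in which both are wanted is this: unless something else is named, an energy here is an electronic energy with zero-point energy at B97-D3/def2-mSVP in the gas phase, and a barrier is counted from the reactant as the data set optimised it. The energies at B97-D3/def2-mSVP are those of the data set of Grambow, Pattanaik and Green; the set checked that the motion of the imaginary mode fits the bonds that change and reports no path followed down from the saddle point; bond orders, charges and any energy named at B3LYP-D3(BJ)/def2-SVP are ours, on the data set's geometries.

Solution. Read the drawn structures. The reactant `[CH3:7][C@H:9]1C[N:6]1[CH:8]=[O:4]` is a three-membered ring of one nitrogen and two carbons. N6 carries the formyl group, made of C8 and O4, and the ring carbon C9 carries the methyl carbon C7, which holds H7. The product `[CH:8]1=[N:6]C[CH2:9][CH2:7][O:4]1` is a six-membered ring. Four bonds differ between the two pictures. C9-N6 breaks, so the small ring is gone. C7-O4 forms and makes the new ring. C7-H7 breaks and C9-H7 forms, which puts the hydrogen on the neighbouring carbon. In the drawings C8-O4 drops to a single bond and N6-C8 rises to a double bond. At the saddle point the reacting atoms form a ring of six atoms.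

What kind of transition state, and what does it cost? The forecaster reasoned that a hydrogen shift between neighbouring carbons is costly in itself, since the hydrogen would have to bridge both carbons. It reasoned that joining this shift to ring opening and to closure of the oxygen onto the methyl carbon would demand a distorted skeleton. A very high barrier was therefore expected. The forecaster thought that the methyl carbon would hold its hydrogen until C9 had lost electron density, so the bridging hydrogen was expected closer to C7 than to C9.

Where does the hydrogen sit? The calculation gives a C7-H7 distance of 1.35 Å at the transition state and a C9-H7 distance of 1.34 Å. For comparison, it gives a C7-H7 distance of 1.10 Å in the reactant as the data set optimised it, and a C9-H7 distance of 1.10 Å in the product as the data set optimised it. On the bond to the methyl carbon, the blind forecast of 1.35 Å for C7-H7 at the transition state came out exactly right, which counts as a hit. On the bond to the ring carbon, the forecast of 1.42 Å for C9-H7 came out 0.08 Å too long, which counts as a hit. The mode at the saddle point has a single imaginary frequency of 1219i cm-1.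

How far have the two bonds between heavy atoms come? The calculation gives a C9-N6 distance of 2.16 Å at the transition state and a C7-O4 distance of 2.31 Å. For the bond orders a definition is needed: by bond order is meant the Wiberg bond order in the IAO basis, by charge the IAO charge, at B3LYP-D3(BJ)/def2-SVP on the data set's geometries. On the opening of the small ring, C9-N6 has made 78% of its change in bond order at the transition state, and on the closure of the new one, C7-O4 has made 20% of its change in bond order. For the hydrogen, C7-H7 has made 53% of its change in bond order, and C9-H7 has made 46% of its change in bond order. Set side by side, C9-N6 is further along than C7-O4 at the transition state. Over the whole set, on average the four forming and breaking bonds stand at 49% of their change in bond order at the transition state, and the saddle point is central. The formyl unit at the saddle point shows a bond order of 1.51 for C8-O4 at the transition state and a bond order of 1.44 for N6-C8.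

What do the charges show? For the nitrogen the calculation gives -0.25 e on N6 in the reactant as the data set optimised it and -0.41 e on N6 at the transition state. For the methyl carbon it gives -0.39 e on C7 in the reactant as the data set optimised it and -0.19 e on C7 at the transition state.

Now the energies. The calculation gives a barrier of 56.1 kcal/mol in electronic energy with zero-point energy at B97-D3/def2-mSVP in the gas phase (above the reactant as the data set optimised it). On the height, the blind forecast of 78.0 kcal/mol for the barrier in electronic energy with zero-point energy at B97-D3/def2-mSVP in the gas phase (above the reactant as the data set optimised it) came out 21.9 kcal/mol too high. Between the two sides the calculation gives a reaction energy of -9.7 kcal/mol in electronic energy with zero-point energy at B97-D3/def2-mSVP in the gas phase (between the two sides as the data set optimised them). For the way back it gives a 65.8 kcal/mol reverse barrier in electronic energy with zero-point energy at B97-D3/def2-mSVP in the gas phase (above the product as the data set optimised it).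

The answer: a barrier of 56.1 kcal/mol in electronic energy with zero-point energy at B97-D3/def2-mSVP in the gas phase (above the reactant as the data set optimised it); a reaction energy of -9.7 kcal/mol in electronic energy with zero-point energy at B97-D3/def2-mSVP in the gas phase (between the two sides as the data set optimised them).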